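`C[C:6]1=[CH:4][C@@H:1](c2ccncc2)[O:7]1>>C[C:6](/[CH:4]=[CH:1]/c1ccncc1)=[O:7]`

`C[C:6]1=[CH:4][C@H:1](Oc2ccccc2)[O:7]1>>C[C:6](/[CH:4]=[CH:1]/Oc1ccccc1)=[O:7]`

Taken from left to right as drawn, the one reaction is a four-electron ring opening of a 2H-oxete and so is the other.

The 4-pyridyl member and the phenoxy member share the same reacting core. On the left-hand side of each stands a four-membered ring of three carbon atoms and one oxygen atom, with one double bond in the ring. Its atoms run from C1 to O7 to C6 to C4 and back to C1. The ring double bond joins C6 and C4, a methyl group stands on C6, and C1 is the saturated ring carbon, bearing one hydrogen atom. On the right-hand side of each stands an open chain: a ketone with its carbonyl at C6, joined through C4 to C1 in a trans carbon-carbon double bond.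

For both members the changes are the same. The O7-C1 bond breaks, which opens the ring. O7-C6 rises to a double bond, C4-C1 rises to a double bond, and C6-C4 drops to a single bond.

The one group changed is the substituent on C1. In the 4-pyridyl member it is a pyridine ring, bound through the carbon atom opposite its nitrogen atom. In the phenoxy member it is a phenyl ring, bound through an oxygen atom. On the left-hand side this group sits directly on C1, an end of the bond that breaks. On the right-hand side it sits on the same atom, now an end of the C4-C1 double bond.

Both reaction energies are defined alike: the difference between the reactant and the product, each at its lowest located minimum, with the left-hand side subtracted; reaction energies are ranked with their signs, the more negative being the lower, and not ranked at 1.0 kcal/mol or less apart; structures are not part of the comparison: reactants and products are the gas-phase ones in both media; the level B3LYP-D3(BJ)/def2-SVP and electronic energy are common to the four reaction energies.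

The 4-pyridyl member has a reaction energy of -30.8 kcal/mol in the gas phase, the phenoxy member one of -27.8 kcal/mol; the two differ by 3.0 kcal/mol, with the 4-pyridyl member the lower.

In a conductor-like polarizable continuum model of acetonitrile the 4-pyridyl member shows a reaction energy of -32.6 kcal/mol, the phenoxy member one of -29.2 kcal/mol; the two differ by 3.4 kcal/mol, with the 4-pyridyl member the lower.

Run the phenoxy member's reaction forwards and the 4-pyridyl member's backwards, on paper: the energy of that exchange is the phenoxy member's reaction energy less the 4-pyridyl member's.

Between the gas phase and the conductor-like model of acetonitrile the shifts in reaction energy are -1.8 kcal/mol for the 4-pyridyl member, -1.4 kcal/mol for the phenoxy member; that takes the difference from +3.0 kcal/mol to +3.4 kcal/mol: a change of 0.4 kcal/mol.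

From 264 reactions of this class 368 pairs were formed and counted: a reaction energy shifts by 1.0 kcal/mol in the median, a difference by 0.6 kcal/mol (sizes only); eight in ten differences change by 1.1 kcal/mol at most; 303 pairs can be ranked in the gas phase, and in the conductor-like model of acetonitrile the ranking is unchanged in 289, reversed in none and lost, as too close, in 14; this pair was itself counted.

Looking ahead to the next pair of this class, take the difference in the conductor-like model of acetonitrile to be its value in the gas phase: within 1.1 kcal/mol of that value eight times out of ten; the lower member stays the lower in 289 of 303 pairs that can be ranked; the 0.6 kcal/mol of a difference compares with 1.0 kcal/mol for a reaction energy on its own: larger, though not double; agreement between the two settings is counted; the accuracy of the continuum model is a separate matter.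

For this pair the rule is off by 0.4 kcal/mol, a miss within the 1.1 kcal/mol that covers eight pairs in ten; the ranking is the same both times: the 4-pyridyl member lies lower in the gas phase and in the conductor-like model of acetonitrile.

How often such an estimate holds was counted on some computed cases of the class; for further cases it may hold less often.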